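I start with what is drawn: `C[C@:4]1(C(F)F)[CH2:9][O:3][C:6]1=O`. The ring has four atoms: C4, C9, O3 and C6. That is a four-membered lactone. C4 carries a methyl group and a difluoromethyl group. Its two ring neighbours are C9 and C6. C9 is a methylene end, bonded to C4 and O3. C6 is the carbonyl carbon, bonded to O3 and C4, and it holds the exocyclic oxygen. I fix these labels now and keep them.

What can break? I see two pairs of opposite ring bonds. Between them the two paths use all four ring bonds. I take one pair at a time.

Path one is the loss of carbon dioxide. C4-C6 breaks and C9-O3 breaks. C4-C9 rises to a double bond. O3-C6 rises to a double bond. I write it out: `C[C@:4]1(C(F)F)[CH2:9][O:3][C:6]1=O>>C[C:4](C(F)F)=[CH2:9].O=[C:6]=[O:3]`. That leaves an alkene, `C=C(C)C(F)F`, beside carbon dioxide, `O=[C:6]=[O:3]`. C6 departs with both oxygens.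

Path two is the loss of a ketene. C4-C9 breaks and O3-C6 breaks. C4-C6 rises to a double bond. C9-O3 rises to a double bond. I write that out too, with the lactone drawn as the mirror image of the one above, though either enantiomer can take either path: `C[C@@:4]1(C(F)F)[CH2:9][O:3][C:6]1=O>>C[C:4](C(F)F)=[C:6]=O.[CH2:9]=[O:3]`. That leaves a ketene, `C[C:4](=[C:6]=O)C(F)F`, beside formaldehyde, `C=O`. The exocyclic oxygen stays on C6 here. The methyl and difluoromethyl groups stay on C4 on both paths.

The structures alone invite a forecast. The forecaster reasoned that carbon dioxide was an exceptionally stable small molecule. It reasoned that this large drive would show up as a lower transition-state energy. The forecaster thought that the ketene path was the reverse of a favourable ketene-carbonyl cycloaddition. It reasoned that this reverse would be strongly uphill with a high barrier. The forecaster judged that formaldehyde would be a poor leaving partner beside carbon dioxide. The forecaster expected that the loss of carbon dioxide path would have the clearly lower barrier. It also guessed a size for the gap between the two barriers.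

Energies are given in electronic energy at ωB97M-V/def2-TZVP//B3LYP-D3(BJ)/def2-SVP in the gas phase, unless something else is named, and a barrier is counted from the reactant at its lowest located minimum. The blind forecast that the loss of carbon dioxide path would have the lower barrier holds: the barrier in electronic energy above the reactant at its lowest located minimum at ωB97M-V/def2-TZVP//B3LYP-D3(BJ)/def2-SVP in the gas phase on the loss of a ketene path, 65.4 kcal/mol, is higher than that on the loss of carbon dioxide path, 43.7 kcal/mol. On the size of the gap, the blind forecast of 10.0 kcal/mol for the gap by which the loss of carbon dioxide path would lie below the other, both barriers taken in electronic energy above the reactant at its lowest located minimum at ωB97M-V/def2-TZVP//B3LYP-D3(BJ)/def2-SVP in the gas phase, came out 11.7 kcal/mol too small.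

I write the verdict down before going on. The loss of carbon dioxide path is favoured over the loss of a ketene path, of the paths computed: the barrier in electronic energy above the reactant at its lowest located minimum at ωB97M-V/def2-TZVP//B3LYP-D3(BJ)/def2-SVP in the gas phase of the loss of a ketene path lies 21.7 kcal/mol above that of the loss of carbon dioxide path.

What about the separated products? The reaction energy in electronic energy between the separate, relaxed molecules of the two sides at ωB97M-V/def2-TZVP//B3LYP-D3(BJ)/def2-SVP in the gas phase on the loss of carbon dioxide path, -11.6 kcal/mol, is lower than that on the loss of a ketene path, 38.9 kcal/mol.

Now I walk each path to its saddle point. Bond orders are Wiberg bond orders in the IAO basis, at B3LYP-D3(BJ)/def2-SVP. I begin with the loss of carbon dioxide. The geometry there shows 1.84 Å for C4-C6 and 2.07 Å for C9-O3 at the transition state of the loss of carbon dioxide path. How do the two breaking bonds compare? At the transition state of the loss of carbon dioxide path, C4-C6 is less advanced than C9-O3. Where does this saddle point sit on its path? The transition state of the loss of carbon dioxide path is central.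

I turn to the loss of a ketene and ask the same questions. The geometry there shows 2.24 Å for C4-C9 and 1.88 Å for O3-C6 at the transition state of the loss of a ketene path. C4-C9 and O3-C6 are about equally far along at the transition state of the loss of a ketene path. And its place on the path? The transition state of the loss of a ketene path is late.

I put the two saddle points next to each other, one question at a time. How far have the breaking bonds come? The mean share of their change in bond order that the two breaking bonds have made at the transition state of the loss of a ketene path, 66%, is larger than that at the transition state of the loss of carbon dioxide path, 59%. How evenly do they move? The synchronicity at the transition state of the loss of carbon dioxide path, 0.80, is smaller than that at the transition state of the loss of a ketene path, 1.00.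

One more look at the two barriers remains. The barrier in electronic energy above the reactant at its lowest located minimum at B3LYP-D3(BJ)/def2-SVP in the gas phase on the loss of carbon dioxide path, 39.8 kcal/mol, is lower than that on the loss of a ketene path, 61.7 kcal/mol.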